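Which bonds of the ketone `C[C@@H:3]1[CH:1]=[C:2](C(F)(F)F)[CH2:6][C:7]1=[O:4]` change in the step drawn here, and what barrier does that step carry? The carbonyl carbon C7 is bonded to C3, which bears a methyl group and one hydrogen and is a stereocentre, and to C6, a methylene carbon. C6 is bonded to C2, which bears the trifluoromethyl group and is joined by a double bond to C1, and C1 bears one hydrogen and is bonded to C3. The ring of the ketone has five atoms. The reaction as drawn is `C[C@@H:3]1[CH:1]=[C:2](C(F)(F)F)[CH2:6][C:7]1=[O:4]>>C/[CH:3]=[CH:1]/[C:2](C(F)(F)F)=[CH2:6].[C-:7]#[O+:4]`. The step drawn here, read from left to right, is a cheletropic loss of carbon monoxide from a cyclic ketone to a diene. C3-C7 and C6-C7 both break, and C7 departs with O4 as carbon monoxide, drawn with a negative formal charge on C7 and a positive one on O4. C7-O4 rises to a triple bond. C1-C2 drops to a single bond. C3-C1 rises to a double bond, and C2-C6 rises to a double bond. The open chain of C3, C1, C2 and C6 is the diene `[CH2:6]=[C:2](/[CH:1]=[CH:3]/C)C(F)(F)F`, with C6 as a methylene end and with the methyl group and C2 drawn trans across C3-C1. The zero of every barrier is the reactant at its lowest located minimum; the level is B3LYP-D3(BJ)/def2-SVP throughout, and the kind of energy is electronic; the structures are the gas-phase ones throughout, and a solvent model is laid on them in single-point calculations. The barrier of this step is 51.5 kcal/mol in the gas phase, 52.5 kcal/mol in a conductor-like polarizable continuum model of toluene: a change of +1.0 kcal/mol. Looking at all 453 counted steps of this class, eight of ten shifts lie from +0.6 kcal/mol to +1.4 kcal/mol, around a median of +1.1 kcal/mol; this step belongs to those counted and lies within that span. Turning to a further step of this class, the estimate of the barrier in the conductor-like model of toluene is the value in the gas phase plus 1.1 kcal/mol; the margin that goes with the estimate is 0.5 kcal/mol (so far does the span reach from its median); the margin tells how well the one medium's barrier can stand in for the other's, nothing on the continuum model's accuracy. For the step at hand, 51.5 kcal/mol plus 1.1 kcal/mol gives 52.6 kcal/mol, and the calculation in the conductor-like model of toluene has 52.5 kcal/mol; the gap, 0.1 kcal/mol, lies inside the margin; without the 1.1 kcal/mol of the rule the gap is 1.0 kcal/mol.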